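Start with what sits on the reacting atoms. The first partner, `C[C:7]#[N+:5][CH2-:9]`, is a three-atom unit: C7 carries a methyl group and is drawn with a triple bond to the positively charged N5, and N5 is joined to C9, a methylene end drawn with the negative charge. The second partner, `C[N:3](C)/[CH:6]=[CH:1]/C=O`, is an alkene with a group at each end. C6 carries the dimethylamino group through N3, and C1 carries the aldehyde group. The two groups stand trans across the double bond as drawn.

The product, `C[C:7]1=[N:5][CH2:9][C@@H:1](C=O)[C@@H:6]1[N:3](C)C`, is a five-membered ring. Reading the labels across the arrow, C7-C6 forms and C9-C1 forms, so the methyl-bearing carbon ends up next to the carbon with the dimethylamino group, and the methylene carbon ends up next to the carbon with the aldehyde. C6-C1 drops to a single bond. The ring keeps a double bond between C7 and N5, and both C1 and C6 become stereocentres. In the transition state, the aldehyde's carbonyl group is s-cis to the reacting C6-C1 double bond.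

That leaves several things the drawings cannot tell a chemist who wants to use this reaction. Does the ring close in a single pass, or is there a stop on the way? Where on the path does the top of the hill lie? How far has each of the two new bonds come when the system is there? And how high is the hill?

On the course of the ring closure, the path runs in one stage. Two conventions are needed to follow it: charges are IAO charges and bond orders are Wiberg bond orders in the IAO basis, and the level is B3LYP-D3(BJ)/def2-SVP in the gas phase and the energies are given in electronic energy, unless something else is named; a barrier is counted from the complex of the two partners.

Now walk along the path from the reactant end. The place to stop is the top, and the transition state comes at 44% of the stretch of the path in which the bonds change. The things to look at there are the two gaps, from C7 to C6 and from C9 to C1, and how much bonding already spans each of them. In the optimised path, 44% into the stretch of the path in which the bonds change, the electronic energy at B3LYP-D3(BJ)/def2-SVP in the gas phase stands at 11.1 kcal/mol above the complex of the two partners; C7-C6 is 2.17 Å long (bond order 0.36), C9-C1 is 2.62 Å long (0.19). Which of the two new bonds has come further at this spot? By the computed bond orders, at the transition state, C7-C6 is further along than C9-C1. As for the character of the saddle point, judged by how far the bond changes have come, the transition state is early.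

Beyond the top, the thing to watch is where each new bond passes the midpoint of its change. Along the path, C7-C6 is half changed at 52% of the stretch of the path in which the bonds change, and C9-C1 is half changed at 65% of that stretch.

The second stop is close to the product end, where the ring is the thing to inspect: how long are the two new bonds there, and where does the energy stand? The calculation finds that 97% into the stretch of the path in which the bonds change, the electronic energy at B3LYP-D3(BJ)/def2-SVP in the gas phase stands at 32.0 kcal/mol below the complex of the two partners; C7-C6 is 1.59 Å long (bond order 0.92), C9-C1 is 1.78 Å long (0.85).

What remains is the height of the hill. The path's own level yields a barrier in electronic energy above the complex of the two partners at B3LYP-D3(BJ)/def2-SVP in the gas phase that comes to 11.1 kcal/mol. A single-point energy on the same geometries returns a barrier in electronic energy above the complex of the two partners at ωB97M-V/def2-TZVP//B3LYP-D3(BJ)/def2-SVP in the gas phase that comes to 10.9 kcal/mol.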